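`O=C1CC[N+:6](=[CH2:4])[N-:3]1.c1cc([C:9]#[CH:1])ccn1`

Two bonds have to be made, C4-C1 and N3-C9, and the drawing that holds them is `O=C1CC[N+:6](=[CH2:4])[N-:3]1.c1cc([C:9]#[CH:1])ccn1>>O=C1CC[N:6]2[CH2:4][CH:1]=[C:9](c3ccncc3)[N:3]12`. The step drawn here, read from left to right, is a 1,3-dipolar cycloaddition of an azomethine imine to an alkyne.

The ring molecule `[CH2:4]=[N+:6]1CCC(=O)[N-:3]1` is a five-membered ring built from a carbonyl carbon, two methylene carbons in a row and two neighbouring nitrogens, N6 and N3. N3 carries the formal negative charge and is bonded to the carbonyl carbon and to N6. N6 carries the formal positive charge and, outside the ring, holds a double bond to C4, a methylene carbon with two hydrogens. The three atoms N3, N6 and C4 make a chain with N6 in the middle, and its two ends are the atoms that react. The other molecule, `[CH:1]#[C:9]c1ccncc1`, is a pyridine with an ethynyl group on the ring carbon opposite the ring nitrogen. C9 is the inner alkyne carbon, bonded to that ring carbon, and C1 is the outer end, with one hydrogen. C4 pairs with C1, and N3 pairs with C9. C4-N6 drops to a single bond, and the drawing loses both formal charges. C1-C9 is a triple bond in the alkyne and a double bond in the product. New in `O=C1CC[N:6]2[CH2:4][CH:1]=[C:9](c3ccncc3)[N:3]12` is a second five-membered ring of N6, C4, C1, C9 and N3, which shares the nitrogen-nitrogen bond with the original ring. C4 keeps its two hydrogens, C1 keeps its one, C9 bears the pyridine ring, and N3 now has three single bonds.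

Both barriers start from the separated molecules; B3LYP-D3(BJ)/def2-SVP is the level of geometries, harmonic frequencies and energies alike; the gases are ideal, 1 atm each, 298.15 K; in this class two molecules meet at the saddle point. The Gibbs free energy of activation is the electronic barrier plus the changes in zero-point energy and thermal enthalpy, plus the entropy term, which is minus the temperature times the change in entropy. This step has an electronic barrier of 2.8 kcal/mol; in free energy it stands at 15.3 kcal/mol: a correction of +12.5 kcal/mol. +12.0 kcal/mol is the entropy term by itself: where two molecules moved and turned freely, one unit does so at the saddle point, and the rest has become vibration. Four in five corrections among 392 counted steps of this class fall between +12.7 kcal/mol and +15.4 kcal/mol; the median is +13.9 kcal/mol; the step told here lies under that range. A margin of 1.5 kcal/mol around the electronic barrier plus 13.9 kcal/mol took in at least four in five of these steps: keep it for a further step. 2.8 kcal/mol plus 13.9 kcal/mol makes 16.7 kcal/mol; computed: 15.3 kcal/mol; the gap, 1.4 kcal/mol, lies inside the margin; the margin is the longer of that range's two sides from the median, so a step beyond the end nearer the median can still lie inside it.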